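`Clc1cccc([C:1]([CH:8]=[C:3]=[O:4])=[O:6])c1.[CH:9]#[CH:2]`

A meta-chlorophenyl group sits on the carbonyl carbon C1, next to the reacting oxygen O6, and C8, next to the reacting carbon C3, carries one hydrogen, in the step drawn as `Clc1cccc([C:1]([CH:8]=[C:3]=[O:4])=[O:6])c1.[CH:9]#[CH:2]>>Clc1cccc(-[c:1]2[cH:8][c:3](=[O:4])[cH:2][cH:9][o:6]2)c1`. As drawn, from left to right, this step is a [4+2] cycloaddition of an alpha-oxoketene with an alkyne to a 4H-pyran-4-one. Two molecules stand on the left. The alpha-oxoketene `[O:4]=[C:3]=[CH:8][C:1](=[O:6])c1cccc(Cl)c1` is an open chain: the ketone carbon C1 is bonded to C8, and C8 is doubly bonded to C3, the ketene carbon whose oxygen is O4. C3 carries no hydrogen, and O6 is bonded to C1 alone. The alkyne `[CH:9]#[CH:2]` is ethyne, with one hydrogen on each of C9 and C2 and no other group at either end. One molecule stands on the right, `[O:4]=[c:3]1[cH:2][cH:9][o:6][c:1](-c2cccc(Cl)c2)[cH:8]1`, whose ring holds five carbons and one oxygen. Two bonds form: O6-C9 joins the ketone oxygen to one alkyne carbon, and C3-C2 joins the ketene carbon to the other. No bond breaks as drawn. O6-C1 drops to a single bond, and C8-C3 drops to a single bond. C1-C8 rises to a double bond. C9-C2, triple on the left, is double on the right. The two levels differ in how the energy is computed, not in the structures: the geometries are those of B3LYP-D3(BJ)/def2-SVP; the comparison is of electronic energies in the gas phase; each reaction energy is taken between the separate, relaxed molecules of the two sides. This step's reaction energy reads -64.3 kcal/mol at B3LYP-D3(BJ)/def2-SVP and -57.0 kcal/mol at ωB97M-V/def2-TZVP, a shift of +7.3 kcal/mol. Over 277 counted steps of this class, the same change of level shifts the reaction energy by +6.0 kcal/mol in the median, by +4.5 kcal/mol to +7.2 kcal/mol in eight of ten; among those counted, this step lies over that span. As to a further step of the class, add 6.0 kcal/mol to its reaction energy at B3LYP-D3(BJ)/def2-SVP to estimate the one at ωB97M-V/def2-TZVP; 1.5 kcal/mol is the margin (how far that span reaches from its median); it is the shift's spread that the margin measures: how near either level comes to the true value is another matter. This step by the rule: -64.3 kcal/mol plus 6.0 kcal/mol comes to -58.3 kcal/mol; the value computed at ωB97M-V/def2-TZVP is -57.0 kcal/mol, 1.3 kcal/mol away, inside the margin; since the margin is the span's longer side, a step beyond the end nearer the median can still lie inside it.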